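The question is how the reaction `C[c:5]1[cH:1][cH:4]c(=O)o[cH:8]1.FC(F)[C:9]#[CH:2]>>C[C:5]1=[CH:1][C@H:4]2C(=O)O[C@@H:8]1[CH:2]=[C:9]2C(F)F` runs along its path and how high its barrier stands.

In the pyrone ring, C4 sits next to the carbonyl carbon of the ester group, C8 carries the ring oxygen, and the methyl group stands on C5, the neighbour of C8. In the alkyne, C9 carries the difluoromethyl group and C2 is the terminal carbon with its hydrogen. Two bonds form, C4-C9 and C8-C2, and the drawn product has double bonds at C1-C5 and C9-C2. As drawn, from left to right, this step is a Diels-Alder reaction of a 2-pyrone with an alkyne.

From these structures the forecaster reasoned that the ring oxygen would feed electron density into C8 and that the carbonyl would withdraw it from C4, a mistaken polarity, since these groups make C4 the nucleophilic end of the diene and C8 the electrophilic one. It reasoned that the difluoromethyl group would make C2 the more electrophilic alkyne carbon. C8-C2 was therefore expected to change before C4-C9. The forecaster expected one stage with a single transition state, since neither a zwitterion nor a diradical should be well stabilized. The forecaster argued that an alkyne should be a poorer partner than a comparable alkene and that the pyrone should give up delocalization. The difluoromethyl group was thought to activate only moderately, so the barrier was expected to be somewhat above that of an activated alkene partner. The forecaster concluded that the transition state should stand central on the path.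

The calculation now takes over. Unless something else is named, an energy here is an electronic energy at B3LYP-D3(BJ)/def2-SVP in the gas phase, and a barrier is counted from the complex of the two partners. By bond order is meant the Wiberg bond order in the IAO basis. The atoms to watch are the pairs C4, C9 and C8, C2. For these pairs, at 26% of the stretch of the path in which the bonds change the electronic energy at B3LYP-D3(BJ)/def2-SVP in the gas phase is 21.0 kcal/mol above the complex of the two partners, with C4-C9 at 2.45 Å (bond order 0.15), C8-C2 at 2.32 Å (0.20).

Where does the transition state lie? The transition state comes at 39% of the stretch of the path in which the bonds change. The blind forecast that the transition state would be central does not hold: judged by how far the bond changes have come at the transition state, 32% on average (under 40% early, over 60% late), the transition state is early; the per cent of the stretch says where it lies on the way, which is another measure.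

How high is that saddle point? The climb comes out as a 25.2 kcal/mol barrier in electronic energy above the complex of the two partners at ωB97M-V/def2-TZVP//B3LYP-D3(BJ)/def2-SVP in the gas phase. The path's own barrier is a 23.1 kcal/mol barrier in electronic energy above the complex of the two partners at B3LYP-D3(BJ)/def2-SVP in the gas phase. The blind forecast of 27.0 kcal/mol for the barrier in electronic energy above the complex of the two partners at B3LYP-D3(BJ)/def2-SVP in the gas phase lies 3.9 kcal/mol over the calculated value.

On the sequence of these two bonds, the blind forecast that C8-C2 would change before C4-C9 along the path has the numbers leaning in its favour: they put C8-C2 ahead, though not by enough on every measure for a firm call. The forecast that the path would run in one stage holds: along the path the bonds change in one stage.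

Turning again to C4 with C9 and C8 with C2, at 73% of the stretch of the path in which the bonds change the electronic energy at B3LYP-D3(BJ)/def2-SVP in the gas phase is 1.3 kcal/mol above the complex of the two partners, with C4-C9 at 1.97 Å (bond order 0.70), C8-C2 at 1.74 Å (0.84). At 73% of that stretch the path is not yet at its end: the energy there lies 37.9 kcal/mol above the minimum at the product end of the path. The calculation gives a reaction energy of -36.6 kcal/mol in electronic energy between the minima at the two ends of the path at B3LYP-D3(BJ)/def2-SVP in the gas phase.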